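`C=CC[N+:3](=[CH2:7])[O-:8].N#C/[CH:4]=[CH:5]/C#N`

How high is the barrier of this step, when one saddle point seems to carry several different numbers?

Start with the drawing. C7 is a bare methylene end, double-bonded to N3, and N3 also carries O8 and an allyl group. Each of the alkene carbons C4 and C5 carries one cyano group, and the two groups lie trans across the double bond. Here is the reaction as drawn: `C=CC[N+:3](=[CH2:7])[O-:8].N#C/[CH:4]=[CH:5]/C#N>>C=CC[N:3]1[CH2:7][C@H:4](C#N)[C@@H:5](C#N)[O:8]1`.

The step drawn here, read from left to right, is a 1,3-dipolar cycloaddition of a nitrone to an alkene.

C7-C4 and O8-C5 are the two bonds that form, and they close a five-membered ring of N3, C7, C4, C5 and O8. C7-N3 and C4-C5 each drop to a single bond.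

From these structures a forecaster made two guesses. The forecaster reasoned that the bare C7 should be easy to reach and that the nitrone should be reactive. The forecaster argued that the two cyano groups should lower the alkene's empty frontier orbital and speed the step further. For the energy of the whole step, the forecaster reasoned that two new bonds gained at the cost of two pi bonds should carry the reaction downhill. It reasoned that the weak nitrogen-oxygen bond should take some of that gain back.

Let us fix the reference first. The setting, unless another is named: electronic energy, ωB97M-V/def2-TZVP//B3LYP-D3(BJ)/def2-SVP, the gas phase, with a barrier measured from the separated molecules.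

The calculation gives a 4.6 kcal/mol barrier at ωB97M-V/def2-TZVP//B3LYP-D3(BJ)/def2-SVP in the gas phase, in electronic energy, above the separated molecules. Concerning this climb, the blind forecast of 10.0 kcal/mol for the barrier in electronic energy above the separated molecules at ωB97M-V/def2-TZVP//B3LYP-D3(BJ)/def2-SVP in the gas phase was 5.4 kcal/mol too high.

Now keep the saddle point and change the kind of energy. With zero-point energy the figure is a 6.4 kcal/mol barrier at ωB97M-V/def2-TZVP//B3LYP-D3(BJ)/def2-SVP in the gas phase, in electronic energy with zero-point energy, above the separated molecules. Enthalpy brings a 5.6 kcal/mol barrier at ωB97M-V/def2-TZVP//B3LYP-D3(BJ)/def2-SVP in the gas phase, in enthalpy, above the separated molecules. Free energy brings an 18.9 kcal/mol barrier at ωB97M-V/def2-TZVP//B3LYP-D3(BJ)/def2-SVP in the gas phase, in free energy (harmonic, 1 atm), above the separated molecules. Treating the low modes after Grimme brings a 19.5 kcal/mol barrier at ωB97M-V/def2-TZVP//B3LYP-D3(BJ)/def2-SVP in the gas phase, in free energy (low modes after Grimme, 1 atm), above the separated molecules.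

The standard state is the reference to which a free energy refers: for dissolved molecules a fixed concentration, and for gases a fixed pressure. On the molar reference, the harmonic free energy comes to a 17.0 kcal/mol barrier at ωB97M-V/def2-TZVP//B3LYP-D3(BJ)/def2-SVP in the gas phase, in free energy (harmonic, 1 M), above the separated molecules. The low-mode treatment on that reference comes to a 17.6 kcal/mol barrier at ωB97M-V/def2-TZVP//B3LYP-D3(BJ)/def2-SVP in the gas phase, in free energy (low modes after Grimme, 1 M), above the separated molecules.

So far every count has started from the separated molecules. The two partners also form a complex, and starting there the calculation finds a 12.7 kcal/mol barrier at ωB97M-V/def2-TZVP//B3LYP-D3(BJ)/def2-SVP in the gas phase, in electronic energy, above the complex of the two partners. With the low modes after Grimme, that same start has a 14.7 kcal/mol barrier at ωB97M-V/def2-TZVP//B3LYP-D3(BJ)/def2-SVP in the gas phase, in free energy (low modes after Grimme, 1 atm), above the complex of the two partners. Counted from the complex of the two partners the barrier in electronic energy at B3LYP-D3(BJ)/def2-SVP in the gas phase is 10.5 kcal/mol higher than counted from the separated molecules. One caution: in a basis of this size each partner borrows the other's basis functions once the two are close, which lowers the complex and the transition state by a few kcal/mol against the separated molecules (basis-set superposition).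

Last comes where the step leads. The path ends with a -24.5 kcal/mol reaction energy at ωB97M-V/def2-TZVP//B3LYP-D3(BJ)/def2-SVP in the gas phase, in electronic energy, between the minima at the two ends of the path. The geometry level has a -16.0 kcal/mol reaction energy at B3LYP-D3(BJ)/def2-SVP in the gas phase, in electronic energy, between the minima at the two ends of the path. The relaxed molecules have a -32.5 kcal/mol reaction energy at ωB97M-V/def2-TZVP//B3LYP-D3(BJ)/def2-SVP in the gas phase, in electronic energy, between the separate, relaxed molecules of the two sides. The blind forecast of -36.0 kcal/mol for the reaction energy in electronic energy between the separate, relaxed molecules of the two sides at ωB97M-V/def2-TZVP//B3LYP-D3(BJ)/def2-SVP in the gas phase was 3.5 kcal/mol too low.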